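Look at what sits on the reacting atoms in the reaction as drawn: `[CH:1]#[N+:6][CH2-:7].COC(OC)[C:8]#[CH:9]>>COC(OC)[C:8]1=[CH:9][CH:1]=[N:6][CH2:7]1`. The step drawn here, read from left to right, is a 1,3-dipolar cycloaddition of a nitrile ylide to an alkyne. What do you find at each end? In the ylide `[CH:1]#[N+:6][CH2-:7]`, C1 carries one hydrogen and a triple bond to N6, the atom with the positive charge, while C7 is a methylene end with the negative charge, joined to N6. In the alkyne `[CH:9]#[C:8]C(OC)OC`, C9 is the terminal carbon with its hydrogen, and C8 carries a dimethoxymethyl group: a carbon with two methoxy groups and one hydrogen. Which bonds form? Two of them, C1-C9 and C7-C8: the hydrogen-bearing end of the alkyne meets C1, and the substituted end meets the methylene carbon. What is new in the product `COC(OC)[C:8]1=[CH:9][CH:1]=[N:6][CH2:7]1`? A five-membered ring of C1, C9, C8, C7 and N6, with no formal charges. In that ring, C8-C9 is a double bond, and the carbon-nitrogen triple bond of the ylide has become a double bond. Both barriers are electronic energies in the gas phase, counted from the separated molecules, on geometries from B3LYP-D3(BJ)/def2-SVP. This step's barrier reads 9.2 kcal/mol at B3LYP/def2-SVP and 3.5 kcal/mol at B3LYP-D3(BJ)/def2-SVP, a move by -5.7 kcal/mol. The 143 steps of its class computed alike show -6.3 kcal/mol in the median for that change, eight of ten between -9.1 kcal/mol and -5.2 kcal/mol: this step lies inside that span. What carries over to a next step computed alike is the barrier at B3LYP/def2-SVP plus the class's median, with an allowance of 2.8 kcal/mol, as an estimate of the barrier at B3LYP-D3(BJ)/def2-SVP: eight of ten or more of the counted steps lay inside. This step's own barriers, 9.2 kcal/mol at B3LYP/def2-SVP and 3.5 kcal/mol at B3LYP-D3(BJ)/def2-SVP, differ by 5.7 kcal/mol; the class's median added gives a sum of 2.9 kcal/mol, 0.6 kcal/mol away: within the allowance. The 143 steps counted include this step.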